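What is the barrier of the step `Br[c:2]1o[cH:3][cH:7][cH:9]1.COC(=O)OC[CH:4]=[O:6]>>COC(=O)OC[C@@H:4]1[C@:2]2(Br)O[C@@H:3]([CH:7]=[CH:9]2)[O:6]1`, and on which choices does its number depend?

In the furan `Br[c:2]1o[cH:3][cH:7][cH:9]1`, C2 carries the bromine and is bonded to the ring oxygen, and C3, the other carbon on that oxygen, carries a hydrogen. In the partner `COC(=O)OC[CH:4]=[O:6]`, C4 is the aldehyde carbon, with O6 as its carbonyl oxygen and a methylene group that bears the carbonate group. The new bonds C2-C4 and C3-O6 close a bridged bicycle. C2-C9 and C7-C3 drop to single bonds, C9-C7 rises to a double bond, and C4-O6 drops to a single bond. As drawn, from left to right, this step is a hetero-Diels-Alder reaction of a diene with a heterodienophile. The transition state is exo, and its reacting atoms form a ring of six atoms.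

The forecaster reasoned that several features would push the barrier up. It reasoned that the furan must give up its aromatic stabilisation to react. The forecaster thought the bromine on C2 would make the diene a poorer donor. A carbonyl without an acid activator was expected to be a reluctant dienophile with a strong pi bond. The carbonate group should help only slightly.

For the reaction energy, the forecaster reasoned that two pi bonds would be traded for two sigma bonds. The loss of a strong carbonyl pi bond and of the aromatic stabilisation should count against that gain. A quaternary bridgehead bearing bromine should count against it as well. The forecaster concluded that the new sigma bonds would outweigh these losses and that the step would be weakly downhill.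

Now the count. Unless something else is named, barriers are counted from the separated molecules and given in electronic energy, in the gas phase, at ωB97M-V/def2-TZVP//B3LYP-D3(BJ)/def2-SVP. The calculation gives a barrier of 24.4 kcal/mol in electronic energy above the separated molecules at ωB97M-V/def2-TZVP//B3LYP-D3(BJ)/def2-SVP in the gas phase. The blind forecast of 33.0 kcal/mol for the barrier in electronic energy above the separated molecules at ωB97M-V/def2-TZVP//B3LYP-D3(BJ)/def2-SVP in the gas phase lies 8.6 kcal/mol over the calculated value.

The second starting point is the complex of the two partners, and from there the saddle point has a barrier of 28.8 kcal/mol in electronic energy above the complex of the two partners at ωB97M-V/def2-TZVP//B3LYP-D3(BJ)/def2-SVP in the gas phase. Counted from the complex of the two partners the barrier in electronic energy at B3LYP-D3(BJ)/def2-SVP in the gas phase is 6.0 kcal/mol higher than counted from the separated molecules. Keep basis-set superposition in mind: with a double-zeta basis, partners that sit close use each other's basis functions, so the complex and the saddle point both come out a few kcal/mol too low relative to the separated molecules.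

The geometries can stay while the method for the energy changes. With the saddle point and the minima on both sides kept as optimised at B3LYP-D3(BJ)/def2-SVP, the barrier in electronic energy above the separated molecules in the gas phase comes to 22.7 kcal/mol at B3LYP-D3(BJ)/def2-SVP, 25.7 kcal/mol at M06-2X/def2-TZVP, 19.6 kcal/mol at PBE0-D3(BJ)/def2-SVP, 24.9 kcal/mol at ωB97X-D/def2-SVP and 24.4 kcal/mol at ωB97M-V/def2-TZVP. Among the shifts, with B3LYP-D3(BJ)/def2-SVP as the reference, M06-2X/def2-TZVP//B3LYP-D3(BJ)/def2-SVP gives a barrier, counted from the separated molecules, that is 3.0 kcal/mol higher, in electronic energy in the gas phase. Next comes the second one: with B3LYP-D3(BJ)/def2-SVP as the reference, ωB97X-D/def2-SVP//B3LYP-D3(BJ)/def2-SVP gives a barrier, counted from the separated molecules, that is 2.2 kcal/mol higher, in electronic energy in the gas phase. In the same comparison, with B3LYP-D3(BJ)/def2-SVP as the reference, PBE0-D3(BJ)/def2-SVP//B3LYP-D3(BJ)/def2-SVP gives a barrier, counted from the separated molecules, that is 3.1 kcal/mol lower, in electronic energy in the gas phase.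

The medium can be changed as well. At B3LYP-D3(BJ)/def2-SVP, in electronic energy, a conductor-like polarizable continuum model of toluene in place of the gas phase moves the barrier, counted from the separated molecules, by 0.5 kcal/mol: the two values count as about the same, and at B3LYP-D3(BJ)/def2-SVP, in electronic energy, the SMD (solvation model based on density) continuum model of toluene in place of the gas phase moves the barrier, counted from the separated molecules, by 0.9 kcal/mol: the two values count as about the same. With the second solvent, at B3LYP-D3(BJ)/def2-SVP, in electronic energy, a conductor-like polarizable continuum model of acetonitrile in place of the gas phase moves the barrier, counted from the separated molecules, by 1.0 kcal/mol: the two values count as about the same, and at B3LYP-D3(BJ)/def2-SVP, in electronic energy, the SMD (solvation model based on density) continuum model of acetonitrile in place of the gas phase raises the barrier, counted from the separated molecules, by 1.2 kcal/mol.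

The step ends in `COC(=O)OC[C@H]1O[C@@H]2C=C[C@@]1(Br)O2`. The step has a reaction energy that comes to -1.7 kcal/mol in electronic energy between the separate, relaxed molecules of the two sides at ωB97M-V/def2-TZVP//B3LYP-D3(BJ)/def2-SVP in the gas phase. The blind forecast of -4.0 kcal/mol for the reaction energy in electronic energy between the separate, relaxed molecules of the two sides at ωB97M-V/def2-TZVP//B3LYP-D3(BJ)/def2-SVP in the gas phase lies 2.3 kcal/mol under the calculated value. The path has a reaction energy that comes to 2.6 kcal/mol in electronic energy between the minima at the two ends of the path at ωB97M-V/def2-TZVP//B3LYP-D3(BJ)/def2-SVP in the gas phase. The same path shows a reaction energy that comes to 8.6 kcal/mol in electronic energy between the minima at the two ends of the path at B3LYP-D3(BJ)/def2-SVP in the gas phase.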